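What can be trusted before any energy is named? Only the drawing. In `O=[C:5]1[O:9][CH2:7][CH:2]=[CH:4][C@@H:6]1c1ccoc1` a six-membered ring runs through C5, O9, C7, C2, C4 and C6. C5 carries the carbonyl oxygen, and O9 links it to the methylene carbon C7. C6 carries a furan ring and stands next to C5 on one side and C4 on the other. C2 and C4 are the two carbons of the ring's double bond.

What has to happen? The reaction reads `O=[C:5]1[O:9][CH2:7][CH:2]=[CH:4][C@@H:6]1c1ccoc1>>O=[C:5]=[O:9].c1cc(/[CH:6]=[CH:4]\[CH:2]=[CH2:7])co1`. Two bonds break, C6-C5 and C7-O9. O9-C5 rises to a double bond, and C6-C4 and C2-C7 each rise to a double bond, while C4-C2 drops to a single bond. Carbon dioxide, `O=C=O`, leaves, and the diene `[CH2:7]=[CH:2]/[CH:4]=[CH:6]\c1ccoc1` remains, with the furan ring on C6.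

The saddle point and the minima on both sides were optimised at B3LYP-D3(BJ)/def2-SVP, and every other level here is a single point on those geometries. How high is this step, and how far does the answer depend on the level asked? The terms need stating: unless something else is named, an energy here is an electronic energy at B3LYP-D3(BJ)/def2-SVP in the gas phase, and a barrier is counted from the reactant at its lowest located minimum. The step has to pass a barrier of 40.8 kcal/mol in electronic energy above the reactant at its lowest located minimum at B3LYP-D3(BJ)/def2-SVP in the gas phase. What does the same basis set give once the dispersion term is taken away? The calculation has a barrier of 42.3 kcal/mol in electronic energy above the reactant at its lowest located minimum at B3LYP/def2-SVP//B3LYP-D3(BJ)/def2-SVP in the gas phase. And a different method on a different basis set? One answer is a barrier of 47.2 kcal/mol in electronic energy above the reactant at its lowest located minimum at M06-2X/6-311+G(d,p)//B3LYP-D3(BJ)/def2-SVP in the gas phase. Another method on that same basis set brings a barrier of 45.3 kcal/mol in electronic energy above the reactant at its lowest located minimum at ωB97X-D/6-311+G(d,p)//B3LYP-D3(BJ)/def2-SVP in the gas phase. A change of basis set within that method brings a barrier of 46.5 kcal/mol in electronic energy above the reactant at its lowest located minimum at ωB97X-D/def2-TZVP//B3LYP-D3(BJ)/def2-SVP in the gas phase. The last single point, on that second basis set, comes to a barrier of 44.2 kcal/mol in electronic energy above the reactant at its lowest located minimum at PBE0-D3(BJ)/def2-TZVP//B3LYP-D3(BJ)/def2-SVP in the gas phase.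

What does the step release, level by level? The level of the geometry has a reaction energy of -2.7 kcal/mol in electronic energy between the separate, relaxed molecules of the two sides at B3LYP-D3(BJ)/def2-SVP in the gas phase, and its companion on the same basis set has a reaction energy of -8.6 kcal/mol in electronic energy between the separate, relaxed molecules of the two sides at B3LYP/def2-SVP//B3LYP-D3(BJ)/def2-SVP in the gas phase. The next two single points have a reaction energy of -0.8 kcal/mol in electronic energy between the separate, relaxed molecules of the two sides at M06-2X/6-311+G(d,p)//B3LYP-D3(BJ)/def2-SVP in the gas phase and a reaction energy of -2.9 kcal/mol in electronic energy between the separate, relaxed molecules of the two sides at ωB97X-D/6-311+G(d,p)//B3LYP-D3(BJ)/def2-SVP in the gas phase. Then come a reaction energy of -3.9 kcal/mol in electronic energy between the separate, relaxed molecules of the two sides at ωB97X-D/def2-TZVP//B3LYP-D3(BJ)/def2-SVP in the gas phase and a reaction energy of -0.5 kcal/mol in electronic energy between the separate, relaxed molecules of the two sides at PBE0-D3(BJ)/def2-TZVP//B3LYP-D3(BJ)/def2-SVP in the gas phase.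

How far, then, does each barrier stand from the one at the level of the geometry? Take the dispersion term on its own: at B3LYP-D3(BJ)/def2-SVP, in electronic energy, the D3(BJ) dispersion term lowers the barrier, counted from the reactant at its lowest located minimum, by 1.5 kcal/mol. For the single points, in the same order, set against B3LYP-D3(BJ)/def2-SVP, M06-2X/6-311+G(d,p)//B3LYP-D3(BJ)/def2-SVP raises the barrier, counted from the reactant at its lowest located minimum, by 6.4 kcal/mol, both in electronic energy in the gas phase. Next, set against B3LYP-D3(BJ)/def2-SVP, ωB97X-D/6-311+G(d,p)//B3LYP-D3(BJ)/def2-SVP raises the barrier, counted from the reactant at its lowest located minimum, by 4.5 kcal/mol, both in electronic energy in the gas phase. On the second basis set, set against B3LYP-D3(BJ)/def2-SVP, ωB97X-D/def2-TZVP//B3LYP-D3(BJ)/def2-SVP raises the barrier, counted from the reactant at its lowest located minimum, by 5.7 kcal/mol, both in electronic energy in the gas phase. Finally, set against B3LYP-D3(BJ)/def2-SVP, PBE0-D3(BJ)/def2-TZVP//B3LYP-D3(BJ)/def2-SVP raises the barrier, counted from the reactant at its lowest located minimum, by 3.5 kcal/mol, both in electronic energy in the gas phase.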